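Bonds to make in `[CH:3]#[N+:9][NH-:8].CC(=O)O[C:6]1=[CH:4]CCC1>>CC(=O)O[C@:6]12CCC[C@H:4]1[CH:3]=[N:9][NH:8]2`: C3-C4 and N8-C6; bonds to break outright: none as drawn. The step drawn here, read from left to right, is a 1,3-dipolar cycloaddition of a nitrile imine to an alkene.

The nitrile imine `[CH:3]#[N+:9][NH-:8]` is a chain of three heavy atoms, and it carries hydrogens and nothing else. C3 at one end has one hydrogen and a triple bond to N9. N9 stands in the middle with a formal plus charge. N8 at the other end has one hydrogen, a formal minus charge and a single bond to N9.

The alkene `CC(=O)O[C:6]1=[CH:4]CCC1` is a cyclopentene ring of five carbons, with its double bond between C6 and C4. C6 bears the oxygen of an acetate ester and has no hydrogen; C4 bears one hydrogen. The three remaining ring carbons are methylene groups, and the step leaves them and the acetate group as drawn.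

The pairing of the ends is this: C3 goes to C4, and N8 goes to C6, the carbon with the acetate oxygen. C3-N9 drops from a triple bond to a double bond, and C4-C6 drops to a single bond. N9-N8 is drawn single on both sides of the arrow. At the saddle point the reacting atoms C3, C4, C6, N8 and N9 form a ring of five atoms.

The product `CC(=O)O[C@:6]12CCC[C@H:4]1[CH:3]=[N:9][NH:8]2` has a new ring holding both nitrogens, fused to the carbocycle through the shared atoms C4 and C6. C6 now bears the acetate oxygen, N8, C4 and a ring methylene; C4 bears C3, C6, a ring methylene and its hydrogen. Both are drawn as stereocentres, and the formal charges are gone.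

Barriers from the separated molecules, in electronic energy, in the gas phase, on geometries optimised at B3LYP-D3(BJ)/def2-SVP. From B3LYP-D3(BJ)/def2-SVP to B3LYP-D3(BJ)/def2-TZVP this step's barrier goes from 2.5 kcal/mol to 5.6 kcal/mol: by +3.1 kcal/mol. Eight of ten of the 173 steps of its class computed alike show a move between +2.1 kcal/mol and +3.9 kcal/mol, with a median of +2.6 kcal/mol: this step lies inside that span. What to allow for on a next step of this class computed alike: 1.3 kcal/mol around the barrier at B3LYP-D3(BJ)/def2-SVP with the class's median added, as in eight of ten or more of these steps. This step's own sum, 5.1 kcal/mol, misses its barrier at B3LYP-D3(BJ)/def2-TZVP by 0.5 kcal/mol: within the allowance; without the median added the miss is 3.1 kcal/mol; this step is itself among the 173 steps counted.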